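The diene `O=[N+]([O-])/[CH:1]=[CH:3]/[CH:7]=[CH2:4]` is a chain of four carbons, C1, C3, C7 and C4 in that order. A nitro group sits on the terminus C1, and the other terminus, C4, is a methylene end with no substituent. Double bonds join C1 to C3 and C7 to C4, and a single bond joins C3 to C7. The alkyne `O=[N+]([O-])[C:8]#[C:9]C(F)(F)F` has two carbons, C8 and C9, held by a triple bond; a nitro group sits on C8 and a trifluoromethyl group on C9. Each partner carries a nitro group right on a reacting atom, and the alkyne has a substituent on both of its reacting atoms. A ring of six carbons can close from these two molecules, and it can close in two ways, depending on which alkyne carbon meets which diene terminus. On the meta path, `O=[N+]([O-])/[CH:1]=[CH:3]/[CH:7]=[CH2:4].O=[N+]([O-])[C:8]#[C:9]C(F)(F)F>>O=[N+]([O-])[C@@H:1]1[CH:3]=[CH:7][CH2:4][C:8]([N+](=O)[O-])=[C:9]1C(F)(F)F`, C4-C8 forms and C1-C9 forms. The meta product `O=[N+]([O-])[C:8]1=[C:9](C(F)(F)F)[C@H:1]([N+](=O)[O-])[CH:3]=[CH:7][CH2:4]1` has the trifluoromethyl group of C9 next to the nitro-bearing C1, while the nitro group of C8 stands beside the methylene carbon C4. On the ortho path, `O=[N+]([O-])/[CH:1]=[CH:3]/[CH:7]=[CH2:4].O=[N+]([O-])[C:8]#[C:9]C(F)(F)F>>O=[N+]([O-])[C@@H:1]1[CH:3]=[CH:7][CH2:4][C:9](C(F)(F)F)=[C:8]1[N+](=O)[O-]`, C4-C9 forms and C1-C8 forms. The ortho product `O=[N+]([O-])[C:8]1=[C:9](C(F)(F)F)[CH2:4][CH:7]=[CH:3][C@H:1]1[N+](=O)[O-]` has its two nitro groups on the neighbouring ring carbons C1 and C8, and the trifluoromethyl group of C9 stands beside C4. On either path C3-C7 rises to a double bond, C4-C7 drops to a single bond and C3-C1 drops to a single bond. C8 and C9 are joined by a double bond in both products. The reacting atoms form a ring of six atoms in both transition states.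

From the structures alone, the forecaster reasoned that the nitro group on the diene would pull electron density out of C1 and leave C4 as the terminus most willing to begin a bond. It reasoned that the nitro group on the alkyne would be the stronger acceptor of the two substituents and would deplete C9 most strongly. The forecaster thought that C4 reaching C9 would be the best polar match, and that the meta path would give a poorer pairing of orbitals and charge. The forecaster argued that the meta path would also bring the nitro group on C1 directly against the trifluoromethyl group. It judged that the repulsion between adjacent nitro groups on the ortho path would cost less than these gains. The forecaster expected that the ortho path would have the lower barrier.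

The level is ωB97M-V/def2-TZVP//B3LYP-D3(BJ)/def2-SVP in the gas phase, the energies are given in electronic energy and a barrier is counted from the separated molecules, unless something else is named. On the barriers of the two paths, the blind forecast that the ortho path would have the lower barrier does not hold: the barrier in electronic energy above the separated molecules at ωB97M-V/def2-TZVP//B3LYP-D3(BJ)/def2-SVP in the gas phase on the meta path, 14.1 kcal/mol, and that on the ortho path, 13.8 kcal/mol, are about the same. Set against each other, the barrier in electronic energy above the separated molecules at ωB97M-V/def2-TZVP//B3LYP-D3(BJ)/def2-SVP in the gas phase of the ortho path and that of the meta path lie 0.3 kcal/mol apart, which counts as about the same. The ortho path and the meta path lie too close to name a winner. The products come next. The reaction energy in electronic energy between the separate, relaxed molecules of the two sides at ωB97M-V/def2-TZVP//B3LYP-D3(BJ)/def2-SVP in the gas phase on the meta path, -81.0 kcal/mol, and that on the ortho path, -81.6 kcal/mol, are about the same. The transition states themselves remain to be compared. By bond order is meant the Wiberg bond order in the IAO basis, by charge the IAO charge, at B3LYP-D3(BJ)/def2-SVP. The transition state is early in both paths. The two paths are about the same in the mean share of their change in bond order that the two forming bonds have made, the charge on C4 and the charge on C1, all at the transition state. What differs between the two saddle points? The synchronicity at the meta transition state, 0.88, is larger than that at the ortho transition state, 0.82. Now the charges on the alkyne carbons. The meta path has C8 with a charge of 0.01 e at the meta transition state and C9 with a charge of -0.08 e. The ortho path has C9 with a charge of -0.08 e at the ortho transition state and C8 with a charge of 0.02 e. For comparison, the barrier in electronic energy above the separated molecules at B3LYP-D3(BJ)/def2-SVP in the gas phase on the meta path, 8.5 kcal/mol, and that on the ortho path, 8.3 kcal/mol, are about the same.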